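Question: what barrier, what lengths of the forming bonds and what kind of transition state belong to the step `COC(=O)[c:5]1c(=O)o[cH:9][cH:2][cH:7]1.C/[CH:4]=[CH:6]/Br>>COC(=O)[C@:5]12C(=O)O[C@H:9]([CH:2]=[CH:7]1)[C@@H:4](C)[C@@H:6]2Br`?

The forecaster could see the structures, the bonds that change, the level, the medium and what was asked; it could see no number of the calculation. The step drawn here, read from left to right, is a Diels-Alder reaction of a 2-pyrone with an alkene. Partner A is `COC(=O)[c:5]1[cH:7][cH:2][cH:9]oc1=O`, which bears C2, C5, C7 and C9, and partner B is `C/[CH:4]=[CH:6]/Br`, which bears C4 and C6.

The structures can be read directly. In partner A, the ring runs through C5, C7, C2 and C9 and closes through the ring oxygen and the lactone carbonyl carbon. C5 bears the ester group and is bonded to the lactone carbonyl carbon, while C9 is bonded to the ring oxygen. In partner B, C4 bears the methyl group and C6 bears the bromine. Two bonds form, C5-C6 and C9-C4, and they close a bridged bicyclic lactone. In the product, C7-C2 rises to a double bond, while C5-C7, C2-C9 and C6-C4 each drop to a single bond.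

The forecaster reasoned that the pyrone is an electron-poor diene. It mistakenly expected the ester group on C5 and the lactone carbonyl next to it to make C5 the electrophilic end, whereas these acceptors make the far end, C9, the electrophilic one. The forecaster argued that the methyl group and the bromine both push electron density toward C6, making C6 the nucleophilic carbon, but it was probably mistaken about the bromine, whose lone pair donates toward C4. From these premises it concluded that C5 and C6 form the best matched pair, so C5-C6 should be clearly shorter than C9-C4 at the transition state. The methyl group on C4 was thought to hold the C9-C4 contact back as well.

For the barrier, the forecaster judged that the rigid ring should help. It argued that the ring would have to give up part of its stabilisation and that the alkene is only weakly activated. The forecaster inferred a definite figure for the barrier above the complex from these costs. For the look of the transition state, the forecaster pictured both forming bonds as still beyond their final lengths but already contracted. It pictured the diene as partly pyramidalized, and it concluded that the transition state should be central.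

Now the calculated geometry. The optimised transition state has C5-C6 measuring 2.32 Å at the transition state. The forecast of 2.15 Å for C5-C6 came out 0.17 Å too short. On the side of C9, the same structure has C9-C4 measuring 2.08 Å. The forecast of 2.45 Å for C9-C4 came out 0.37 Å too long.

The next matter is how far the bonds have come. By bond order is meant the Wiberg bond order in the IAO basis, by charge the IAO charge, at B3LYP-D3(BJ)/def2-SVP. The saddle point has C5-C6 with a bond order of 0.33 at the transition state and C9-C4 with a bond order of 0.46. In the ring of partner A stand C7-C2 with a bond order of 1.53, C5-C7 with a bond order of 1.30 and C2-C9 with a bond order of 1.29. Partner B contributes C6-C4 with a bond order of 1.42. Counted from one end of the path to the other, C5-C6 has made 35% of its change in bond order, and C9-C4 has made 47% of its change in bond order. The two forming bonds have made 41% of their change in bond order on average, with a synchronicity of 0.84 at the transition state. The blind forecast that the transition state would be central holds: the transition state is central. Along the path the bonds change in one stage.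

Energies come next. The level is ωB97M-V/def2-TZVP//B3LYP-D3(BJ)/def2-SVP in the gas phase and the energies are given in electronic energy, unless something else is named; a barrier is counted from the complex of the two partners. For the step as a whole, the calculation yields a reaction energy of -24.6 kcal/mol in electronic energy between the minima at the two ends of the path at ωB97M-V/def2-TZVP//B3LYP-D3(BJ)/def2-SVP in the gas phase. Taken apart into distortion and interaction, the 25.1 kcal/mol of electronic energy to distort partner A, the 15.3 kcal/mol of electronic energy to distort partner B and the electronic interaction energy of -24.6 kcal/mol between them add up to the barrier of 15.8 kcal/mol in electronic energy above the separated molecules at B3LYP-D3(BJ)/def2-SVP in the gas phase. The electronic distortion energy of partner B at B3LYP-D3(BJ)/def2-SVP in the gas phase, 15.3 kcal/mol, is smaller than that of partner A, 25.1 kcal/mol. Finally, the answer to the question of height is a barrier in electronic energy above the complex of the two partners at ωB97M-V/def2-TZVP//B3LYP-D3(BJ)/def2-SVP in the gas phase that comes to 27.8 kcal/mol. The blind forecast of 26.0 kcal/mol for the barrier in electronic energy above the complex of the two partners at ωB97M-V/def2-TZVP//B3LYP-D3(BJ)/def2-SVP in the gas phase came out 1.8 kcal/mol too low, which counts as a hit.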